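In `C[C:8]#[N+:7][S-:4].C1CC[C:2](=[O:6])C1>>C[C:8]1=[N:7][S:4][C:2]2(CCCC2)[O:6]1`, a methyl group sits on C8, which is triple-bonded to N7, and N7 bears S4, the atom with the formal negative charge. Partner A is `C[C:8]#[N+:7][S-:4]`, which bears S4, N7 and C8, and partner B is `[O:6]=[C:2]1CCCC1`, which bears C2 and O6. Partner B has its carbonyl group in a five-membered ring. C2 is flanked by two ring methylene groups, and O6 is a terminal oxygen with no further substituent.

The step drawn here, read from left to right, is a 1,3-dipolar cycloaddition of a nitrile sulfide to a carbonyl group.

Two bonds form: C8-O6 and S4-C2. In the drawn product, O6-C2 drops to a single bond, and C8-N7, triple in partner A, stands as a double bond. C2 ends up as the atom shared by the carbon ring of partner B and the new ring. This leaves several questions open. How long are the new bonds at the transition state, and how far has each come? Where between reactant and product does that point lie? Which partner gives electrons? What does it cost to bend each partner into shape?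

The optimised saddle structure has lengths of 1.90 Å for C8-O6 and 2.60 Å for S4-C2 at the transition state. The product end of the path has C8-O6 at 1.36 Å at the product end of the path and S4-C2 at 1.89 Å. Charges are IAO charges and bond orders are Wiberg bond orders in the IAO basis, at B3LYP-D3(BJ)/def2-SVP. In bond orders, the bond order of C8-O6 at the transition state, 0.34, and that of S4-C2, 0.35, are about the same. The two forming bonds have made 36% of their change in bond order on average at the transition state, and the pair shows a synchronicity of 0.93 at the transition state. The two drawn multiple bonds stand at this point with C8-N7 with a bond order of 2.22 at the transition state and O6-C2 with a bond order of 1.50. This is an early transition state, and the path runs in one stage.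

Turning to the flow of electrons, the frontier orbitals of the two partners offer a comparison: the gap from the HOMO of partner A to the LUMO of partner B at B3LYP-D3(BJ)/def2-SVP, 5.2 eV, is smaller than the gap from the HOMO of partner B to the LUMO of partner A at B3LYP-D3(BJ)/def2-SVP, 6.4 eV. The charges along the path speak to the same question. At S4 on partner A, the calculation moves from -0.16 e on S4 at the reactant end of the path to -0.07 e on S4 at the transition state. At C2 on partner B, the values are 0.39 e on C2 at the reactant end of the path and then 0.32 e on C2 at the transition state.

How high is the climb to this structure? Unless something else is named, an energy here is a free energy (harmonic, 1 M) at ωB97M-V/def2-TZVP on geometries from B3LYP-D3(BJ)/def2-SVP in the gas phase, and a barrier is counted from the complex of the two partners. The computed step has a 19.2 kcal/mol barrier in free energy (harmonic, 1 M) above the complex of the two partners at ωB97M-V/def2-TZVP//B3LYP-D3(BJ)/def2-SVP in the gas phase.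

The cost of bending the partners is the next matter. The electronic distortion energy of partner B at B3LYP-D3(BJ)/def2-SVP in the gas phase, 9.0 kcal/mol, is smaller than that of partner A, 21.0 kcal/mol. The 21.0 kcal/mol of electronic energy to distort partner A, the 9.0 kcal/mol of electronic energy to distort partner B and the electronic interaction energy of -25.6 kcal/mol between them add up to the barrier of 4.4 kcal/mol in electronic energy above the separated molecules at B3LYP-D3(BJ)/def2-SVP in the gas phase.

Where does the step end? The finished ring comes with a reaction energy in free energy (harmonic, 1 M) between the minima at the two ends of the path at ωB97M-V/def2-TZVP//B3LYP-D3(BJ)/def2-SVP in the gas phase that comes to -20.7 kcal/mol.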